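One position varies in this series: the group on the amine nitrogen of the partner that carries the cyano group. Four groups are tried there: isopropyl in `CC(C)N(C)C#N`, ethyl in `CCN(C)C#N`, benzyl in `CN(C#N)Cc1ccccc1` and phenyl in `CN(C#N)c1ccccc1`. In all four, that nitrogen also bears a methyl group and the cyano group. The other partner is `C#[N+][NH-]` every time, a chain of three heavy atoms with a plus charge on the middle nitrogen and a minus charge on the end nitrogen.

Written out with labels for the isopropyl member, the reaction is `[CH:3]#[N+:6][NH-:5].CC(C)N(C)[C:9]#[N:1]>>CC(C)N(C)[c:9]1[nH:5][n:6][cH:3][n:1]1`. Reading the labels: C3 is triple-bonded to N6, N6 is bonded to N5, and N5 carries a hydrogen and the minus charge. On the other partner, C9 is triple-bonded to N1, and C9 sits on the amine nitrogen. Two bonds form, C3-N1 and N5-C9, and none breaks as drawn. In every member the reacting atoms C3, N6, N5, C9 and N1 form a ring of five atoms at the transition state. The drawn product has a ring of three nitrogens and two carbons, with the hydrogens still on C3 and N5 and the amine nitrogen still on C9.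

Same atoms, same ring, so everything that differs sits outside the ring. Between the varied group and C9 stands the amine nitrogen alone. Between the varied group and N1 stand the amine nitrogen and C9. Grouping by what is drawn: ethyl, isopropyl and benzyl reach the amine nitrogen through a carbon with four single bonds, a methylene in ethyl and benzyl, and a carbon bearing two methyl groups in isopropyl. Phenyl reaches it directly through a carbon of a ring of six carbons. Benzyl carries that same ring, with a methylene between ring and nitrogen.

Open questions for these notes: how high is the barrier in each member, and which other quantity changes along with it? I'll take the candidates one at a time.

For everything below, energies are given in electronic energy at ωB97M-V/def2-TZVP//B3LYP-D3(BJ)/def2-SVP in the gas phase, unless something else is named, and a barrier is counted from the separated molecules. How high is each climb? In rising order of the barrier in electronic energy above the separated molecules at ωB97M-V/def2-TZVP//B3LYP-D3(BJ)/def2-SVP in the gas phase: the ethyl member, 6.9 kcal/mol; the benzyl member, 8.2 kcal/mol; the isopropyl member, 9.3 kcal/mol, and the phenyl member, 9.5 kcal/mol, about the same. Over the four members, the calculation covers a range of 2.6 kcal/mol between the lowest and the highest value of the barrier in electronic energy above the separated molecules at ωB97M-V/def2-TZVP//B3LYP-D3(BJ)/def2-SVP in the gas phase in the series.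

Now the reaction energies, the same ring closing in each member. In rising order of the reaction energy in electronic energy between the separate, relaxed molecules of the two sides at ωB97M-V/def2-TZVP//B3LYP-D3(BJ)/def2-SVP in the gas phase: the benzyl member, -88.7 kcal/mol, and the ethyl member, -88.4 kcal/mol, about the same; the phenyl member, -87.2 kcal/mol, and the isopropyl member, -86.8 kcal/mol, about the same. Does the reaction energy go along with the barrier here? Among the four members, in every pair that differs in both, the lower barrier in electronic energy above the separated molecules at ωB97M-V/def2-TZVP//B3LYP-D3(BJ)/def2-SVP in the gas phase goes with the lower reaction energy between the separate, relaxed molecules of the two sides; in one further pair the barrier differs though the reaction energy does not.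

On to the geometry at the transition state. How long is C3-N1 at that point? In rising order of the length of C3-N1 at the transition state: the benzyl member, 1.94 Å, and the ethyl member, 1.94 Å, and the isopropyl member, 1.95 Å, about the same; the phenyl member, 2.03 Å. And the other new bond, N5-C9? In rising order of the length of N5-C9 at the transition state: the phenyl member, 2.46 Å; the isopropyl member, 2.63 Å; the benzyl member, 2.73 Å; the ethyl member, 2.77 Å. Does the N5-C9 distance go along with the barrier here? Among the four members, in every pair that differs in both, the lower barrier in electronic energy above the separated molecules at ωB97M-V/def2-TZVP//B3LYP-D3(BJ)/def2-SVP in the gas phase goes with the longer N5-C9 distance at the transition state.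

Charges next, with N5 as the atom to look at. The bond orders are of Wiberg's kind, in the IAO basis and the charges are IAO charges, at B3LYP-D3(BJ)/def2-SVP. What charge does N5 carry in each member? In rising order of the charge on N5 at the transition state: the benzyl member, -0.51 e, and the ethyl member, -0.51 e, about the same; the isopropyl member, -0.48 e; the phenyl member, -0.44 e. Does the charge on N5 go along with the barrier here? Among the four members, in every pair that differs in both, the lower barrier in electronic energy above the separated molecules at ωB97M-V/def2-TZVP//B3LYP-D3(BJ)/def2-SVP in the gas phase goes with the more negative charge on N5 at the transition state; in one further pair the barrier differs though that charge does not.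

Bond orders come next, one member at a time. Take ethyl, where C3-N1 has made 29% of its change in bond order at the transition state of the ethyl member, and N5-C9 has made 6% of its change in bond order. For benzyl, C3-N1 has made 28% of its change in bond order at the transition state of the benzyl member, and N5-C9 has made 7% of its change in bond order. Putting the two new bonds of these two members side by side, at the transition state of the ethyl member, N5-C9 is less advanced than C3-N1, and at the transition state of the benzyl member, N5-C9 is less advanced than C3-N1. Turning to isopropyl, C3-N1 has made 28% of its change in bond order at the transition state of the isopropyl member, and N5-C9 has made 9% of its change in bond order. In phenyl, C3-N1 has made 25% of its change in bond order at the transition state of the phenyl member, and N5-C9 has made 12% of its change in bond order. And for the position of the saddle point along the path, the transition state is early in all four members.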